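Let us begin with what we have drawn on the board: `O=C(Nc1ccc(OC)c(OC)c1)[C:1]1[CH2:2]Oc2ccccc2[CH:8]=1.[O:7][N:4]1C(c2ccccc2C1=O)=O>>C([C:1]1=[CH:8]c2ccccc2O[CH:2]1)(Nc1ccc(c(c1)OC)OC)=O.O=C1[N:4]([OH:7])C(c2ccccc21)=O`. The substrate has a six-membered oxygen ring fused to a benzene ring. C2 stands between the ring oxygen and C1, and it carries H2. C1 holds the amide carbonyl and is double-bonded to C8. The amide nitrogen bears a dimethoxyphenyl ring. In the phthalimide oxyl, N4 carries O7, and O7 has the unpaired electron. Across the arrow, C2-H2 breaks and H2-O7 forms.

Read left to right, the step is a hydrogen atom transfer to the phthalimide N-oxyl radical.

What can we make of this with only the drawing in hand? The forecaster was given the structures, the bonds that change, the method and the questions, but no number. The forecaster reasoned that C2 should be activated twice. It argued that the ring oxygen should donate a lone pair into the developing radical centre. It argued that the double bond between C1 and C8 should make the position allylic. The radical should spread over C2, C1 and C8 and on into the fused benzene ring. The forecaster concluded that this carbon-hydrogen bond should be considerably weaker than an ordinary benzylic one. It judged the new oxygen-hydrogen bond to be comparatively strong. It expected the electrophilic oxyl to suit this hydrogen, and it expected polar charge transfer to stabilise the transition state. The forecaster reasoned that counting from the bound partners should give back some of that benefit. It pictured the transition state with C2-H2 and H2-O7 both stretched and their distances near equal.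

Now we turn to the calculation. For everything that comes next, gas-phase electronic energy is meant, counted from the two partners' complex. The origin of both energies and geometries is a neural network potential named OrbMol v2. The potential aims to copy ωB97M-V with def2-TZVPD. A small network taught on related steps at the potential's target DFT level corrected the electronic energies.

We put the energies on the board. Between the two sides stands a reaction energy that comes to -7.0 kcal/mol from one end of the path to the other, where the products lie together as one complex. For the step itself we write a barrier that comes to 19.9 kcal/mol. The blind guess of 9.5 kcal/mol for the barrier lay 10.4 kcal/mol too low. A single conformer and arrangement of the partners was followed, and a lower one is not ruled out.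

Let us look at the frame around the hydrogen, picture by picture. The ring gives C1-C2 measuring 1.50 Å at the start of the path, a C1-C2 distance of 1.46 Å in the transition state and a C1-C2 distance of 1.36 Å at the product end of the path. Beside it we find C1-C8 of length 1.33 Å at the reactant end of the path, a C1-C8 distance of 1.34 Å in the transition state and a C1-C8 distance of 1.41 Å at the path's end. On the oxyl side we have N4-O7 at 1.25 Å in the path's first minimum, an N4-O7 distance of 1.32 Å at the saddle and an N4-O7 distance of 1.36 Å at the product end.

That leaves the hydrogen itself. The product shows an H2-O7 length of 0.97 Å at the path's end, and the saddle point shows H2-O7 at 1.33 Å at the saddle. The guess of 1.26 Å for H2-O7 turned out 0.07 Å too short. On the carbon side, the reactant shows C2-H2 at 1.09 Å at the path's start, and the saddle point shows C2-H2 at 1.26 Å in the transition structure. The guess of 1.27 Å for C2-H2 proved 0.01 Å too long. Zero-point energy is left out of the electronic energies, and a hydrogen moves in this step.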